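Question: in `CC[n:3]1[n:2][c:4](-c2ccc(OC)cc2)[o:8][c:5]1=O>>CC[N-:3][N+:2]#[C:4]c1ccc(OC)cc1.O=[C:5]=[O:8]`, which bonds have to be made and broken, and what stands on each side? Between atoms that start unbonded, none has to be made; the two that have to be broken are C4-O8 and N3-C5. The step drawn here, read from left to right, is a loss of carbon dioxide from a 1,3,4-oxadiazol-2(3H)-one to a nitrile imine.

The reactant `CCn1nc(-c2ccc(OC)cc2)oc1=O` is a five-membered ring with two adjacent nitrogens, one oxygen and two carbons. In the labelled form, `CC[n:3]1[n:2][c:4](-c2ccc(OC)cc2)[o:8][c:5]1=O`, N3 carries an ethyl group and is bonded to N2 and to C5. C5 is the carbonyl carbon of the ring: it holds an exocyclic oxygen by a double bond and is joined to O8 by a single bond. O8 links C5 to C4. C4 is doubly bonded to N2 and carries a phenyl ring with a methoxy group para to the point of attachment.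

The product side has two molecules. The first, `CC[N-:3][N+:2]#[C:4]c1ccc(OC)cc1`, is an open chain: the ethyl group stands on N3, which bears a formal negative charge, N3 is bonded to N2, which bears a formal positive charge, and C4 carries the para-methoxyphenyl ring. C4-N2, a double bond in the ring, is a triple bond in this chain. The second, `O=[C:5]=[O:8]`, is carbon dioxide, built from C5, O8 and the exocyclic oxygen. C5-O8 rises to a double bond. Both broken bonds belong to the ring, and C5 and O8 are neighbours in it.

Both levels are run on one set of geometries, from B3LYP-D3(BJ)/def2-SVP; all energies are electronic energies in the gas phase; reaction energies are differences between the separate, relaxed molecules of the two sides. At B3LYP-D3(BJ)/def2-SVP this step's reaction energy is 50.1 kcal/mol; at B3LYP-D3(BJ)/def2-TZVP it is 42.3 kcal/mol; that is a shift of -7.8 kcal/mol. Among the 111 steps counted for this class, the same change of level shifts the reaction energy by -7.5 kcal/mol in the median, by -7.9 kcal/mol to -6.9 kcal/mol in eight of ten; this step is among those counted and lies inside that span. For a further step in this class, the reaction energy at B3LYP-D3(BJ)/def2-TZVP is estimated as the one at B3LYP-D3(BJ)/def2-SVP less 7.5 kcal/mol, give or take 0.6 kcal/mol, that span's farthest reach from its median; what the margin covers is the shift's spread among the counted steps, not the error of either level. For this step the rule yields 50.1 kcal/mol less 7.5 kcal/mol, that is 42.6 kcal/mol; the calculation at B3LYP-D3(BJ)/def2-TZVP has 42.3 kcal/mol, a gap of 0.3 kcal/mol, inside the margin.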